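Let us put `N[C:3](CO[CH2:5]O)=[O:6]` on the board and read what sits around the reacting atoms. C3 is the amide carbon: it carries the amino group, the double bond to O6 and a methylene group. That methylene is joined to an ether oxygen, and the ether oxygen is joined to C5. C5 itself carries a hydroxyl group and the hydrogen H5 that we care about.

Now the product, `N[C:3]1([OH:6])CO[CH:5]1O`. C5-C3 forms, and with the methylene and the ether oxygen between those carbons the drawn product holds a ring of four atoms. C5-H5 breaks. O6-H5 forms, which turns the carbonyl oxygen into a hydroxyl group. C3-O6 drops to a single bond. All of this is drawn as one step, and at the saddle point the reacting atoms C5, H5, O6 and C3 form a ring of four atoms.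

The saddle point and the minima on both sides of it were optimised at B3LYP-D3(BJ)/def2-SVP; every other level we look at is a single point on those geometries. What we want to know is this: how high is the climb at the geometry's own level, and what number does each of the other levels put on the same climb? And what does the reaction energy look like beside it?

Before any energy goes on the board, our convention: energies are given in electronic energy at B3LYP-D3(BJ)/def2-SVP in the gas phase, unless something else is named, and a barrier is counted from the minimum at the reactant end of the path.

For the climb we write down a barrier of 81.0 kcal/mol in electronic energy above the minimum at the reactant end of the path at B3LYP-D3(BJ)/def2-SVP in the gas phase. Beside it, for the two ends of the path, stands a 28.7 kcal/mol reaction energy in electronic energy between the minima at the two ends of the path at B3LYP-D3(BJ)/def2-SVP in the gas phase.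

Next we turn to the second name on our list. The single points give a barrier of 81.9 kcal/mol in electronic energy above the minimum at the reactant end of the path at B3LYP/def2-SVP//B3LYP-D3(BJ)/def2-SVP in the gas phase. As for the difference, set against B3LYP-D3(BJ)/def2-SVP, B3LYP/def2-SVP//B3LYP-D3(BJ)/def2-SVP moves the barrier, counted from the minimum at the reactant end of the path, by 0.8 kcal/mol, which counts as about the same, both in electronic energy in the gas phase. The companion number is a 29.6 kcal/mol reaction energy in electronic energy between the minima at the two ends of the path at B3LYP/def2-SVP//B3LYP-D3(BJ)/def2-SVP in the gas phase.

Then the third name on our list. Here we obtain a barrier of 81.4 kcal/mol in electronic energy above the minimum at the reactant end of the path at ωB97M-V/def2-TZVP//B3LYP-D3(BJ)/def2-SVP in the gas phase. For the two ends we get a 23.9 kcal/mol reaction energy in electronic energy between the minima at the two ends of the path at ωB97M-V/def2-TZVP//B3LYP-D3(BJ)/def2-SVP in the gas phase. And for the climb, set against B3LYP-D3(BJ)/def2-SVP, ωB97M-V/def2-TZVP//B3LYP-D3(BJ)/def2-SVP moves the barrier, counted from the minimum at the reactant end of the path, by 0.3 kcal/mol, which counts as about the same, both in electronic energy in the gas phase.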